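`C[NH:3][C:5](=[O:1])/[C:8](N)=[N:4]\O`

The carbonyl carbon C5 carries the oxygen O1 and the methylamino nitrogen N3, and next to it stands C8, which bears an amino group and a double bond to N4, the oxime nitrogen with its hydroxyl group: `C[NH:3][C:5](=[O:1])/[C:8](N)=[N:4]\O>>C[NH:3][N:4](O)[C:8](N)=[C:5]=[O:1]`. The steps classed with this one are steps that start from one molecule, taken from a public data set and computed anew; they share one pattern of bonds with it: a nitrogen-nitrogen bond forms, a carbon-nitrogen bond breaks, a carbon-carbon single bond becomes a double bond and a carbon-nitrogen double bond becomes a single bond. The sorting looks at the changing bonds and at which of them share an atom, at nothing beyond in the molecule; the members hold up to 9 non-hydrogen atoms.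

The starting molecule is an amide at one end of the C5-C8 bond and an oxime at the other. N3 holds one hydrogen and a methyl group. N3 and N4 share no bond in the starting molecule, and C5 and C8 lie between them. The methylamino group passes from C5 to N4: N3-N4 forms and N3-C5 breaks. C5-C8 rises to a double bond, and C8-N4 drops to a single bond. The product is a ketene, in which C5 bears just O1 and C8, each by a double bond. C8 now holds the amino group and a single bond to N4, and N4 carries the hydroxyl group and N3. At the saddle point, four of the five labelled atoms form a ring, and the other labelled atom lies outside it.

On geometries from B3LYP-D3(BJ)/def2-SVP throughout: electronic energies in the gas phase, with barriers from the minimum at the reactant end of the path. 85.7 kcal/mol at B3LYP/def2-SVP, 85.9 kcal/mol at B3LYP-D3(BJ)/def2-SVP: this step's barrier moves by +0.2 kcal/mol between the two. The class's own record, 67 steps computed alike: a median move of -0.4 kcal/mol, eight of ten from -1.0 kcal/mol to 0.0 kcal/mol: this step lies over the upper end of that span. A small median move, -0.4 kcal/mol: the allowance is what to mind; for a next step of this class computed alike, add the class's median to its barrier at B3LYP/def2-SVP and allow 0.6 kcal/mol either way for the barrier at B3LYP-D3(BJ)/def2-SVP: in the class itself that held for eight of ten or more of the steps. Left as it stands, this step's 85.7 kcal/mol at B3LYP/def2-SVP lies 0.2 kcal/mol from its barrier at B3LYP-D3(BJ)/def2-SVP; adding the median gives 85.3 kcal/mol and leaves 0.6 kcal/mol: within the allowance; on this step the median added makes the miss larger, not smaller; the allowance is the longer of the span's two sides from the median, so a step beyond the end nearer the median can still lie within the allowance. The 67 steps counted include this step.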